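Change one group on a carbon that has to take a new bond: what does that do to the barrier, and what does it do to the transition state? Let me put the two reactions in front of you, the ethoxy member to begin with: `[CH:5]#[N+:6][S-:1].CCO[CH:3]=[C:8](C)C>>CCO[C@@H:3]1[S:1][N:6]=[CH:5][C:8]1(C)C`. Here `[CH:5]#[N+:6][S-:1]` adds across the double bond of `CCO[CH:3]=[C:8](C)C`. Two bonds form, C5-C8 and S1-C3, a ring closes, C5-N6 drops from a triple to a double bond, and C8-C3 drops to a single bond. Now the formyl member, drawn the same way: `[CH:5]#[N+:6][S-:1].C[C:8](C)=[CH:3]C=O>>C[C:8]1(C)[CH:5]=[N:6][S:1][C@@H:3]1C=O`. What has changed? Compare the two drawings and you find ethoxy on C3 in one and formyl on C3 in the other. Where does that group sit? C3 gains the bond to S1, and the group stands right on that reacting atom.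

That leaves you with three open questions. Does the barrier move? Does the bond on the changed carbon look different at the transition state? And what about the other new bond, one carbon along?

Take the energies to begin with: the level is ωB97M-V/def2-TZVP//B3LYP-D3(BJ)/def2-SVP in the gas phase and the energies are given in electronic energy, unless something else is named; a barrier is counted from the separated molecules. In the calculation, going from the formyl member to the ethoxy member lowers the barrier in electronic energy above the separated molecules at ωB97M-V/def2-TZVP//B3LYP-D3(BJ)/def2-SVP in the gas phase by 1.2 kcal/mol, from 9.2 kcal/mol to 8.0 kcal/mol.

Now look at each transition state, starting on the changed carbon. How far apart are the two atoms of the new bond there? S1-C3 at the transition state of the formyl member, 2.89 Å, is shorter than that bond at the transition state of the ethoxy member, 3.15 Å. Next comes C5-C8, on the neighbouring carbon C8. How far has each bond changed? For that question, bond orders are Wiberg bond orders in the IAO basis, at B3LYP-D3(BJ)/def2-SVP. Set side by side, the two members are about the same in the C5-C8 distance, the share of its change in bond order that C5-C8 has made and the share of its change in bond order that S1-C3 has made, all at the transition state. Where on the path do you stand at these saddle points? The transition state is early in both members.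

Where does the step end? The reaction energy in electronic energy between the separate, relaxed molecules of the two sides at ωB97M-V/def2-TZVP//B3LYP-D3(BJ)/def2-SVP in the gas phase for the formyl member, -49.1 kcal/mol, is higher than that for the ethoxy member, -52.9 kcal/mol.

Does the pair of barriers depend on the method? The barrier in electronic energy above the separated molecules at B3LYP-D3(BJ)/def2-SVP in the gas phase for the formyl member, 4.2 kcal/mol, is higher than that for the ethoxy member, 2.2 kcal/mol.

Does the S1-C3 distance at the transition state go along with the barrier here?

In this pair the lower barrier in electronic energy above the separated molecules at ωB97M-V/def2-TZVP//B3LYP-D3(BJ)/def2-SVP in the gas phase goes with the longer S1-C3 distance at the transition state.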